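A forecast made from structures alone deserves to be read with its limits in view. The forecaster saw the two reactants, the product, and the list of bonds that change, and it saw no energy and no distance from the calculation. The reaction as drawn is `c1cc(C(c2ccccc2)(c2ccccc2)[CH:5]=[O:1])ccc1.[N:8]1(/[CH:9]=[CH:6]\C)CCC[C@H]1[C:10](=O)[OH:4]>>c1(C(c2ccccc2)(c2ccccc2)[C@H:5]([OH:1])[C@@H:6](/[CH:9]=[N+:8]2/CCC[C@H]2[C:10](=O)[O-:4])C)ccccc1`. In kind, the step is an addition of a proline enamine to an aldehyde. In the substrate, C5 is the aldehyde carbon, doubly bonded to O1 and attached to a carbon that bears three phenyl rings. In the propanal proline enamine, C6 and C9 are doubly bonded, C9 is attached to N8, and the carboxylic acid carbon C10 carries O4 and its hydrogen H4. Two bonds form, C5-C6 and O1-H4, and H4-O4 breaks. Between the drawn structures, C9-C6 turns into a single bond, N8-C9 becomes a double bond, and O1-C5 becomes a single bond. The product carries a positive formal charge on N8 and a negative one on O4.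

The forecaster reasoned that charge separation would be costly in the gas phase, and it concluded that the alkoxide could not develop unless the proton moved with it. It expected H4 to be shared at the transition state and to stand closer to O1 than a symmetric position would suggest. The forecaster judged that substantial carbon-carbon bonding would be needed before O1 became basic enough to take the proton, so it expected a fairly short C5-C6 distance. The three phenyl rings could hold the reactants slightly farther apart, but the forecaster reasoned that C5 would have to pyramidalise regardless. For the energy, the forecaster expected the three phenyl rings to impede the approach of the enamine and to add cost as C5 became tetrahedral. It also reasoned that zwitterionic character would raise the energy in the gas phase.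

The energies come next. Barriers count from the complex of both partners, as gas-phase free energy (1 atm, 298 K, Grimme's treatment of low modes). The energies and coordinates come from OrbMol v2 (a neural network potential). For this step the computation finds a 20.2 kcal/mol barrier. The blind guess of 15.0 kcal/mol for the barrier lies 5.2 kcal/mol under the calculated value. The balance of the step stands at a reaction energy of 7.6 kcal/mol between the path's two minima. The barrier starts from one conformer and arrangement of the partners, and a lower one is not ruled out.

The geometry of the saddle point remains to be examined. Wiberg bond orders were taken from GFN2-xTB. At the new carbon-carbon contact, the saddle point shows C5-C6 measuring 2.01 Å in the transition structure. The forecast of 2.00 Å for C5-C6 is 0.01 Å shorter than the calculated value. Beside it stands C5-C6 measuring 1.57 Å at the path's product end. Returning to the saddle point, the computation yields a C5-C6 bond order of 0.40 at the saddle, with a C9-C6 bond order of 1.38 and an N8-C9 bond order of 1.41. The two carbon-oxygen contacts show an O1-C5 bond order of 1.45 and an O4-C10 bond order of 1.25. The bond that gives up the proton has H4-O4 measuring 0.98 Å at the path's reactant end, and then H4-O4 measuring 1.06 Å at the saddle. Its strength at the saddle point appears as an H4-O4 bond order of 0.62. On the receiving side, the optimised structures give an O1-H4 distance of 1.00 Å at the product end. The saddle point itself has an O1-H4 bond order of 0.21 in the transition structure and O1-H4 measuring 1.41 Å at the saddle point. The forecast of 1.20 Å for O1-H4 is 0.21 Å shorter than the calculated value. The potential stands in for ωB97M-V in def2-TZVPD. The energy of the saddle point was lowered by three tenths of a kcal/mol, a shift fitted to DFT on related steps.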